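Student: If I change the group on the aldehyde partner of this furan cycloaddition, what happens to the barrier, and what else changes with it?

Tutor: One position varies, and four groups are tried there: pentafluorophenyl, 4-bromophenyl, fluoro and ethoxy. Each group hangs on the methylene carbon of the aldehyde. The furan partner is one molecule throughout, `CO[c:9]1[cH:2][cH:7][cH:5]o1`, a five-membered ring with a methoxy group on C9. The four aldehydes are `O=CCc1c(F)c(F)c(F)c(F)c1F`, `O=CCc1ccc(Br)cc1`, `O=CCF` and `CCOCC=O`.

Let us draw one member in full, the pentafluorophenyl case: `CO[c:9]1o[cH:5][cH:7][cH:2]1.Fc1c(F)c(F)c(C[CH:6]=[O:3])c(F)c1F>>CO[C@:9]12O[C@H:5]([CH:7]=[CH:2]1)[C@H:6](Cc1c(F)c(F)c(F)c(F)c1F)[O:3]2`. The labels mean the same atoms in all four members. Two bonds form, C5-C6 and C9-O3. The aldehyde carbon C6 joins the furan carbon C5, and the aldehyde oxygen O3 joins C9, the furan carbon that carries the methoxy group. C6-O3 drops to a single bond, C5-C7 and C2-C9 drop to single bonds, and C7-C2 rises to a double bond. The reacting atoms C5, C7, C2, C9, O3 and C6 form a ring of six atoms at the transition state, and in the product the furan oxygen stays as a bridge between C5 and C9.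

Now look at what differs. The varied group lies outside that ring, on the methylene carbon bonded to C6, one atom removed from the reacting atoms. As drawn, the members fall into two groups. In the pentafluorophenyl and 4-bromophenyl members, the methylene carbon is bonded to a six-membered carbon ring, one ring with fluorine on all five free positions and the other with a single bromine opposite the point of attachment. In the fluoro and ethoxy members, the methylene carbon is bonded directly to a heteroatom, fluorine in one and oxygen in the other.

That leaves three questions. How high is the barrier for each group? Does the reaction energy change from member to member as well? And how far has each new bond come at the transition state?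

We need a convention before any energy: unless something else is named, barriers are counted from the separated molecules and given in electronic energy, in the gas phase, at ωB97M-V/def2-TZVP//B3LYP-D3(BJ)/def2-SVP. Take the two members with a carbon ring to begin with: the barrier in electronic energy above the separated molecules at ωB97M-V/def2-TZVP//B3LYP-D3(BJ)/def2-SVP in the gas phase for the pentafluorophenyl member, 13.2 kcal/mol, and that for the 4-bromophenyl member, 12.5 kcal/mol, are about the same. Turning to the oxygen group, the ethoxy member has a barrier of 12.1 kcal/mol in electronic energy above the separated molecules at ωB97M-V/def2-TZVP//B3LYP-D3(BJ)/def2-SVP in the gas phase for the ethoxy member. For the remaining group, the lowest barrier in electronic energy above the separated molecules at ωB97M-V/def2-TZVP//B3LYP-D3(BJ)/def2-SVP in the gas phase in the series is 10.9 kcal/mol, for the fluoro member. Over all four members, the calculation arrives at a range of 2.3 kcal/mol between the lowest and the highest value of the barrier in electronic energy above the separated molecules at ωB97M-V/def2-TZVP//B3LYP-D3(BJ)/def2-SVP in the gas phase in the series.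

Next, the reaction energies, one quantity at a time. The two members with a carbon ring have a reaction energy of -7.1 kcal/mol in electronic energy between the separate, relaxed molecules of the two sides at ωB97M-V/def2-TZVP//B3LYP-D3(BJ)/def2-SVP in the gas phase for the pentafluorophenyl member and a reaction energy of -7.6 kcal/mol in electronic energy between the separate, relaxed molecules of the two sides at ωB97M-V/def2-TZVP//B3LYP-D3(BJ)/def2-SVP in the gas phase for the 4-bromophenyl member. The two members with a heteroatom on the methylene carbon have a reaction energy of -8.4 kcal/mol in electronic energy between the separate, relaxed molecules of the two sides at ωB97M-V/def2-TZVP//B3LYP-D3(BJ)/def2-SVP in the gas phase for the fluoro member and a reaction energy of -8.0 kcal/mol in electronic energy between the separate, relaxed molecules of the two sides at ωB97M-V/def2-TZVP//B3LYP-D3(BJ)/def2-SVP in the gas phase for the ethoxy member.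

Now step inside the transition state, where two new bonds are closing in one ring. Here the bond orders are of Wiberg's kind, in the IAO basis, at B3LYP-D3(BJ)/def2-SVP. Where on the path does the transition state stand? The transition state is central in all four members. Which of the two new bonds has come further? C5-C6 is further along than C9-O3 at the transition state of the pentafluorophenyl member. In numbers, C5-C6 has covered 69% of the way to its product bond order at the transition state of the pentafluorophenyl member, and C9-O3 has covered 27% of the way to its product bond order. The 4-bromophenyl ring gives its own pair of values: C5-C6 has covered 70% of the way to its product bond order at the transition state of the 4-bromophenyl member, and C9-O3 has covered 26% of the way to its product bond order. Moving to the fluorine on the methylene carbon, C5-C6 has covered 66% of the way to its product bond order at the transition state of the fluoro member, and C9-O3 has covered 28% of the way to its product bond order. With the oxygen group, C5-C6 has covered 66% of the way to its product bond order at the transition state of the ethoxy member, and C9-O3 has covered 28% of the way to its product bond order.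

One last quantity condenses those pairs into a single value for each member: how evenly do the two bonds change? The two members with a carbon ring show a synchronicity of 0.57 at the transition state of the pentafluorophenyl member and a synchronicity of 0.55 at the transition state of the 4-bromophenyl member. The two members with a heteroatom on the methylene carbon give a synchronicity of 0.59 at the transition state of the fluoro member and a synchronicity of 0.59 at the transition state of the ethoxy member.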